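Put this step in front of you and read it with me: `FC(F)[C:8]([CH:9]=[C:6]=[O:4])=[O:10].C[CH:2]=[O:3]>>C[C@H:2]1[O:10][C:8](C(F)F)=[CH:9][C:6](=[O:4])[O:3]1`. The forecaster reasoned that the ketene carbon C6 would be the most electrophilic site. Before we follow that thought, read the drawing. As drawn, from left to right, this step is a [4+2] cycloaddition of an alpha-oxoketene with a carbonyl compound to a 1,3-dioxin-4-one. Partner A is `[O:4]=[C:6]=[CH:9][C:8](=[O:10])C(F)F`, which bears O4, C6, C8, C9 and O10, and partner B is `C[CH:2]=[O:3]`, which bears C2 and O3.

What can you see without any calculation? In partner A, C6 carries O4 and is joined to C9. C9 is joined to C8, and C8 carries O10 and the difluoromethyl group. Partner B has C2, with its methyl group, doubly bonded to O3. Two new bonds form, O10-C2 and C6-O3. C2-O3 drops to a single bond, and so do O10-C8 and C9-C6, while C8-C9 rises to a double bond. The product is a six-membered ring. C8 keeps the difluoromethyl group, and C2 keeps its methyl group.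

So what should happen at C6? The forecaster argued that the difluoromethyl group would draw electron density out of the four-atom unit from O10 to C6. It reasoned that this unit would then be more eager to accept a lone pair of the aldehyde oxygen. The forecaster expected O3 to approach C6 in something close to a nucleophilic addition to the ketene. And the other end of the ring? The forecaster judged that O10 would be only weakly nucleophilic toward C2, and it thought the methyl group would make C2 slightly less electrophilic. So the O10-C2 bond should trail far behind. The forecaster pictured a concerted path with strongly unequal progress in the two new bonds. It expected a fairly short C6-O3 distance at the saddle point and a long O10-C2 distance.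

How high should the climb be? The forecaster reasoned that the electron-poor ketene would lower the barrier, while it expected the loss of low-frequency modes to raise the free energy. It assumed that the complex would already have paid part of the entropic cost. And where on the path should the saddle point lie? The forecaster concluded that it would lie early, with one bond only partly formed and the other barely begun.

Now open the calculation and take one question at a time. What sort of point are you looking at? The saddle point carries a single imaginary frequency of 118i cm-1. How is that motion shared out? C6-O3 makes up 68% of the stretching of the two forming bonds in the imaginary mode, and O10-C2 makes up 32% of the stretching of the two forming bonds in the imaginary mode.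

How far apart are the atoms there? The optimised structure has a C6-O3 distance of 2.04 Å at the transition state. The forecast of 1.75 Å for C6-O3 came out 0.29 Å too short. Turn to the second new bond, and you find an O10-C2 distance of 2.32 Å. The forecast of 2.30 Å for O10-C2 came out 0.02 Å too short, which counts as a hit. Follow the path on to its product end, and you reach a C6-O3 distance of 1.38 Å at the product end of the path and an O10-C2 distance of 1.43 Å.

Distances are one measure, so take bond orders next. The bond orders are of Wiberg's kind, in the IAO basis and the charges are IAO charges, at B3LYP-D3(BJ)/def2-SVP. The two forming bonds show a C6-O3 bond order of 0.24 at the transition state and an O10-C2 bond order of 0.10. In the chain of partner A you read a C8-C9 bond order of 1.21, an O10-C8 bond order of 1.66 and a C9-C6 bond order of 1.45. The two remaining bonds show a C2-O3 bond order of 1.73 and an O4-C6 bond order of 2.05. How far along the way does that put the new bonds? C6-O3 has made 23% of its change in bond order, and O10-C2 has made 11% of its change in bond order. On average the two forming bonds stand at 17% of their change in bond order. The blind forecast that the transition state would be early holds: the saddle point is early.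

Now for the energies. Unless something else is named, an energy here is a free energy (harmonic, 1 atm) at PBE0-D3(BJ)/def2-TZVP on geometries from B3LYP-D3(BJ)/def2-SVP in the gas phase, and a barrier is counted from the complex of the two partners. What does reaching the saddle point cost each partner? Partner A needs 12.4 kcal/mol of electronic energy to distort partner A into its transition-state shape at B3LYP-D3(BJ)/def2-SVP in the gas phase. Partner B needs 1.1 kcal/mol of electronic energy to distort partner B into its transition-state shape at B3LYP-D3(BJ)/def2-SVP in the gas phase. Against those costs stands an electronic interaction energy of -17.2 kcal/mol between the two distorted partners at the transition state at B3LYP-D3(BJ)/def2-SVP in the gas phase. And the step as a whole? It closes with a reaction energy in free energy (harmonic, 1 atm) between the minima at the two ends of the path at PBE0-D3(BJ)/def2-TZVP//B3LYP-D3(BJ)/def2-SVP in the gas phase that comes to -20.8 kcal/mol.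

That leaves the question of how high the climb is. The barrier in free energy (harmonic, 1 atm) above the complex of the two partners in the gas phase, always with the saddle point and the minima on both sides as optimised at B3LYP-D3(BJ)/def2-SVP, comes to 7.3 kcal/mol at B3LYP-D3(BJ)/def2-SVP, 10.4 kcal/mol at M06-2X/6-31G(d), 10.9 kcal/mol at ωB97X-D/6-311+G(d,p), 10.9 kcal/mol at ωB97X-D/def2-TZVP and 7.7 kcal/mol at PBE0-D3(BJ)/def2-TZVP. The blind forecast of 18.0 kcal/mol for the barrier in free energy (harmonic, 1 atm) above the complex of the two partners at PBE0-D3(BJ)/def2-TZVP//B3LYP-D3(BJ)/def2-SVP in the gas phase came out 10.3 kcal/mol too high.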